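A: Start with the ring of `CCC[N:10]1[C:9](=[O:6])[C:4](=[O:7])[CH:5]=[C:3]1c1ccccc1`. It has five atoms. They are N10, C9, C4, C5 and C3. N10 carries a propyl group and C3 carries a phenyl group. C9 bears O6 and C4 bears O7, so two carbonyl groups sit side by side, with C9 joined to N10.

B: Now the other side of the ring.

A: C5 carries the only ring hydrogen and is double-bonded to C3, so C3 holds the phenyl group, N10 and C5. C5 also links to C4.

B: Draw the whole step.

A: `CCC[N:10]1[C:9](=[O:6])[C:4](=[O:7])[CH:5]=[C:3]1c1ccccc1>>CCC/[N:10]=[C:3](\c1ccccc1)[CH:5]=[C:4]=[O:7].[C-:9]#[O+:6]`. As drawn, from left to right, this step is a loss of carbon monoxide from a pyrrole-2,3-dione to an imidoylketene.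

B: Name the bonds that go.

A: N10-C9 and C9-C4 break. C9 leaves with O6 as carbon monoxide, and the ring is gone. N10 keeps its propyl group and C3 keeps its phenyl group.

B: Now the bonds that stay.

A: N10-C3 rises to a double bond, C5-C3 drops to a single bond, C4-C5 rises to a double bond and C9-O6 rises to a triple bond. The open chain runs from N10 through C3 and C5 to C4 and ends at O7.

B: Then C9 is the atom to watch, with its bonds to N10 and C4. Give the terms for the numbers.

A: Unless something else is named, an energy here is an electronic energy at B3LYP-D3(BJ)/def2-SVP in the gas phase, and a barrier is counted from the minimum at the reactant end of the path. Charges are IAO charges and bond orders are Wiberg bond orders in the IAO basis.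

B: Look at N10-C9 and C9-C4 on the climb.

A: In the calculation, 24% into the stretch of the path in which the bonds change, the electronic energy at B3LYP-D3(BJ)/def2-SVP in the gas phase stands at 29.0 kcal/mol above the minimum at the reactant end of the path; N10-C9 is 1.65 Å long (bond order 0.81), C9-C4 is 1.91 Å long (0.64).

B: Where does the transition state lie?

A: The transition state lies at 57% of the stretch of the path in which the bonds change.

B: How high does it stand?

A: The step has a 45.9 kcal/mol barrier in electronic energy above the minimum at the reactant end of the path at B3LYP-D3(BJ)/def2-SVP in the gas phase. Beside it stands a 44.4 kcal/mol barrier in electronic energy above the minimum at the reactant end of the path at ωB97M-V/def2-TZVP//B3LYP-D3(BJ)/def2-SVP in the gas phase.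

B: How far have the two breaking bonds come there?

A: The two breaking bonds have made 73% of their change in bond order at the transition state, on average: by that measure (under 40% early, over 60% late) it is late; where it lies on the way, in per cent of the stretch, is another measure.

B: Back to C9 and its two bonds.

A: Next, 75% into the stretch of the path in which the bonds change, the electronic energy at B3LYP-D3(BJ)/def2-SVP in the gas phase stands at 44.6 kcal/mol above the minimum at the reactant end of the path; N10-C9 is 2.29 Å long (bond order 0.20), C9-C4 is 2.52 Å long (0.10). The point at 75% of that stretch is not the path's end: its energy stands 6.6 kcal/mol above the minimum at the product end of the path. The step carries a reaction energy of 38.0 kcal/mol in electronic energy between the minima at the two ends of the path at B3LYP-D3(BJ)/def2-SVP in the gas phase. On the same geometries the more reliable ωB97M-V/def2-TZVP gives this step a reaction energy of +29.4 kcal/mol.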